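Take the reactant end of the path, before any bond has started to change. Two separate molecules stand there, and the reaction as drawn joins them: `COC/[C:5](C)=[S+:2]/[O-:7].CC(=O)[C:9]#[CH:8]>>COC[C@@:5]1(C)[S:2][O:7][C:9](C(C)=O)=[CH:8]1`. The step drawn here, read from left to right, is a 1,3-dipolar cycloaddition of a sulfine (a thiocarbonyl oxide) to an alkyne.

The sulfine is `COC/[C:5](C)=[S+:2]/[O-:7]`. Its carbon, C5, is doubly bonded to the sulfur, S2, and S2 carries the oxygen, O7, by a single bond. The drawing places a formal positive charge on S2 and a formal negative charge on O7. Beside S2, C5 bears two groups: a methyl group and a methoxymethyl group, whose ether oxygen stands one carbon away from C5.

The alkyne is `CC(=O)[C:9]#[CH:8]`. Its triple bond runs between C8 and C9. C8 is the terminal carbon and carries one hydrogen. C9 carries an acetyl group, and the carbonyl carbon of that group is bonded directly to this reacting atom.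

Two bonds form in this step. C5-C8 is a new bond between the carbon of the sulfine and the terminal carbon of the alkyne. O7-C9 is a new bond between the oxygen of the sulfine and the alkyne carbon that bears the acetyl group. No bond breaks outright; two bonds of the reactants change their order instead. C5-S2 drops to a single bond, and C8-C9 drops from a triple to a double bond. S2-O7 is drawn as a single bond on both sides of the arrow, and the formal charges of the sulfine are absent from the drawn product.

That product is `COC[C@@:5]1(C)[S:2][O:7][C:9](C(C)=O)=[CH:8]1`. Its ring has five atoms, which run C5, S2, O7, C9, C8 and back to C5, with sulfur and oxygen as neighbours. The ring's double bond lies between C8, still carrying its hydrogen, and C9, still carrying the acetyl group. C5 now holds four different substituents: the methyl group, the methoxymethyl group, S2 and C8. Between these two ends lies the saddle point, where the reacting atoms form a ring of five atoms.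

How far a bond has come means the share that it has made of its change in Wiberg bond order between the path's two ends; energies are electronic, at B3LYP-D3(BJ)/def2-SVP, in the gas phase, counted from the complex of the two partners. The step has a barrier of 19.5 kcal/mol and a reaction energy of -53.3 kcal/mol. At the saddle point C5-C8 measures 2.09 Å (bond order 0.40) and O7-C9 measures 2.36 Å (bond order 0.21). The 405 steps of its class, computed alike, have a median of 30% for how far the two forming bonds have come at the saddle point, and eight of ten lie between 28% and 31%; here it is 30% on the mean: this step lies at that median. Of these steps the half with a reaction energy of -57.5 kcal/mol or under has its saddle points at a median of 29%, the other half at 30%: within a point of each other: in this class the two halves do not part; this step is of the less downhill half. Over 87 classes computed alike the classes' saddle points lie at a median of 27% in the most downhill third of the classes, by their median reaction energies (-107.9 kcal/mol to -31.5 kcal/mol), of 39% in the middle third and of 51% in the third at the uphill end (-9.5 kcal/mol to +39.7 kcal/mol); this step's class, at -57.5 kcal/mol, stands in the first third; for related steps textbooks know this direction, the more downhill the earlier the saddle point, as the Hammond postulate. Within 2 points of the median of this step's class: there lie eight of ten or more of its steps, and so much a next step of the class has to allow for. Oxidised sulfur needs a larger basis than def2-SVP. On the same geometries the more reliable ωB97M-V/def2-TZVP gives this step a barrier of 26.2 kcal/mol and a reaction energy of -45.5 kcal/mol. At ωB97M-V/def2-TZVP the median reaction energy for this step's class would be about -50 kcal/mol in place of -57.5 kcal/mol.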